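One bond has to be made in `C[Si](C)(C)C[C:6]#[N+:9][N-:3][C:2](C)=[O:5]>>C[Si](C)(C)C[c:6]1[o:5][c:2](C)[n:3][n:9]1`: C6-O5 forms, joining the carbon that carries the trimethylsilylmethyl group to the carbonyl oxygen. No connection between two atoms is lost, and the other changes are changes of bond order. C2-O5 drops to a single bond, and N3-C2 rises to a double bond. C6-N9, drawn as a triple bond on the left, ends up inside the ring on the right. The product has a five-membered ring, and the reactant has none. The open chain has a formal positive charge on N9 and a formal negative charge on N3, while the product has no formal charges. The step drawn here, read from left to right, is a ring closure of an N-acyl nitrile imine to a 1,3,4-oxadiazole.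

How high is the saddle point that separates the open chain from the ring? Is that height a single number, or does it depend on the kind of energy quoted? What becomes of it when other methods are applied to the same geometries, and when a continuum medium is introduced? How far below the open chain does the ring lie?

Heights need a convention: energies are given in electronic energy at ωB97M-V/def2-TZVP//B3LYP-D3(BJ)/def2-SVP in the gas phase, unless something else is named, and a barrier is counted from the minimum at the reactant end of the path. On that footing the calculation places the saddle point at a barrier of 4.1 kcal/mol in electronic energy above the minimum at the reactant end of the path at ωB97M-V/def2-TZVP//B3LYP-D3(BJ)/def2-SVP in the gas phase. Zero-point vibration is the first correction, and with it the step has a barrier of 3.7 kcal/mol in electronic energy with zero-point energy above the minimum at the reactant end of the path at ωB97M-V/def2-TZVP//B3LYP-D3(BJ)/def2-SVP in the gas phase.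

The enthalpy of activation is the difference in enthalpy between the saddle point and the reactant minimum, where enthalpy includes the thermal terms on top of the zero-point energy. The saddle point then stands at a barrier of 3.1 kcal/mol in enthalpy above the minimum at the reactant end of the path at ωB97M-V/def2-TZVP//B3LYP-D3(BJ)/def2-SVP in the gas phase.

Free energy comes next, and the harmonic treatment gives a barrier of 5.0 kcal/mol in free energy (harmonic, 1 atm) above the minimum at the reactant end of the path at ωB97M-V/def2-TZVP//B3LYP-D3(BJ)/def2-SVP in the gas phase. Treating the low modes after Grimme gives a barrier of 4.4 kcal/mol in free energy (low modes after Grimme, 1 atm) above the minimum at the reactant end of the path at ωB97M-V/def2-TZVP//B3LYP-D3(BJ)/def2-SVP in the gas phase. A change of standard state closes this series, and with the low modes after Grimme the step has a barrier of 4.4 kcal/mol in free energy (low modes after Grimme, 1 M) above the minimum at the reactant end of the path at ωB97M-V/def2-TZVP//B3LYP-D3(BJ)/def2-SVP in the gas phase.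

The geometries now stay fixed while the method for the energy is exchanged. With the saddle point and the minima on both sides kept as optimised at B3LYP-D3(BJ)/def2-SVP, the barrier in electronic energy above the minimum at the reactant end of the path in the gas phase comes to 6.0 kcal/mol at B3LYP-D3(BJ)/def2-SVP, 7.5 kcal/mol at M06-2X/def2-TZVP, 5.5 kcal/mol at ωB97X-D/6-311+G(d,p) and 4.1 kcal/mol at ωB97M-V/def2-TZVP. Taken one at a time, set against B3LYP-D3(BJ)/def2-SVP, M06-2X/def2-TZVP//B3LYP-D3(BJ)/def2-SVP raises the barrier, counted from the minimum at the reactant end of the path, by 1.5 kcal/mol, both in electronic energy in the gas phase. In the companion comparison, set against B3LYP-D3(BJ)/def2-SVP, ωB97X-D/6-311+G(d,p)//B3LYP-D3(BJ)/def2-SVP moves the barrier, counted from the minimum at the reactant end of the path, by 0.5 kcal/mol, which counts as about the same, both in electronic energy in the gas phase.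

A continuum medium comes last among the variations. For the first of two solvents, going from the gas phase to the SMD (solvation model based on density) continuum model of acetonitrile at B3LYP-D3(BJ)/def2-SVP, in electronic energy, moves the barrier, counted from the minimum at the reactant end of the path, by 0.7 kcal/mol, which counts as about the same. For the second, going from the gas phase to the SMD (solvation model based on density) continuum model of toluene at B3LYP-D3(BJ)/def2-SVP, in electronic energy, moves the barrier, counted from the minimum at the reactant end of the path, by 0.7 kcal/mol, which counts as about the same.

The path ends at the ring, `Cc1nnc(C[Si](C)(C)C)o1`. The step has a reaction energy of -27.2 kcal/mol in electronic energy between the minima at the two ends of the path at B3LYP-D3(BJ)/def2-SVP in the gas phase. The ring closure has a reaction energy of -36.1 kcal/mol in electronic energy between the minima at the two ends of the path at ωB97M-V/def2-TZVP//B3LYP-D3(BJ)/def2-SVP in the gas phase.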